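How close can somebody get to the barrier and the transition state of this step from the drawing alone?

Let us start with what the forecaster had to work with. It could see the structures and the bonds that change, along with the level and the medium. Every number of the calculation stayed hidden from it. The step as drawn runs `[CH:1]#[N+:2][CH2-:4].C/[CH:9]=[CH:3]\C1OCCO1>>C[C@@H:9]1[CH:1]=[N:2][CH2:4][C@@H:3]1C1OCCO1`. As drawn, from left to right, this step is a 1,3-dipolar cycloaddition of a nitrile ylide to an alkene. Partner A is `[CH:1]#[N+:2][CH2-:4]`, which bears C1, N2 and C4, and partner B is `C/[CH:9]=[CH:3]\C1OCCO1`, which bears C3 and C9.

Read the drawing slowly before you think about energies. C9 bears a methyl group, and C3 bears a five-membered ring with two oxygens. Two new bonds form, C1-C9 and C4-C3, so a five-membered ring closes through C1, N2, C4, C3 and C9. C9-C3 drops to a single bond, and C1-N2 drops from a triple to a double bond.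

Now follow the forecaster's line of thought. The forecaster reasoned that the filled frontier orbital of partner A was concentrated on C4, which is probably mistaken, as in this nitrile ylide that orbital is usually taken to be largest on C1. It concluded from its premise that partner A would react as a nucleophile through C4, and that C4-C3 should be the more advanced bond at the transition state. The forecaster judged partner B to be neither electron-poor nor electron-rich, and it expected a moderate orbital gap. It reasoned that the reactivity of partner A should keep the electronic part of the climb in check. The forecaster expected the groups on C3 and C9 to resist close approach and to add to the barrier. It argued that bringing two molecules together would carry a cost in free energy. The forecaster concluded with one figure for the barrier in free energy. It guessed one length for each forming bond, with C4-C3 the shorter and C1-C9 the longer. It expected the transition state to be early, with both bonds still distant from their final lengths.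

With that in mind, we can open the calculation, and we begin with the geometry of the saddle point. The optimised transition state has a C1-C9 distance of 2.42 Å at the transition state, and the forecast of 2.40 Å for C1-C9 turned out 0.02 Å too short, which counts as a hit. At the opposite end of partner A the structure shows a C4-C3 distance of 2.48 Å; the forecast of 2.25 Å for C4-C3 turned out 0.23 Å too short. Side by side, C1-C9 at the transition state, 2.42 Å, is shorter than C4-C3, 2.48 Å. By these lengths, the guess that C4-C3 would be the shorter, more advanced bond did not hold. The path ends with a C1-C9 distance of 1.52 Å at the product end of the path and a C4-C3 distance of 1.55 Å.

Lengths are one yardstick, and bond orders are another. To use them we need a definition: by bond order is meant the Wiberg bond order in the IAO basis, by charge the IAO charge, at B3LYP-D3(BJ)/def2-SVP. The saddle point carries a C1-C9 bond order of 0.25 at the transition state and a C4-C3 bond order of 0.23. Within the partners it also has a C9-C3 bond order of 1.64 and an N2-C4 bond order of 1.47. Now we can ask how far the new bonds have come. C1-C9 has made 24% of its change in bond order, and C4-C3 has made 23% of its change in bond order. The blind forecast that the transition state would be early holds: the transition state is early. Along the path C1-C9 and C4-C3 change together. The calculation assigns the saddle point a synchronicity of 0.97 at the transition state. Along the path the bonds change in one stage.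

That leaves the energies, and one convention covers them: unless the sentence names something else, read every energy as free energy (harmonic, 1 M) at ωB97M-V/def2-TZVP on geometries from B3LYP-D3(BJ)/def2-SVP in the gas phase and every barrier as measured from the separated molecules. For the whole step the calculation has a -59.8 kcal/mol reaction energy at ωB97M-V/def2-TZVP//B3LYP-D3(BJ)/def2-SVP in the gas phase, in free energy (harmonic, 1 M), between the separate, relaxed molecules of the two sides. At the saddle point each partner pays for its distortion, and the electronic distortion energy of partner B at B3LYP-D3(BJ)/def2-SVP in the gas phase, 5.1 kcal/mol, is smaller than that of partner A, 10.6 kcal/mol. Against those two costs stands an electronic interaction energy of -12.5 kcal/mol between the two distorted partners at the transition state at B3LYP-D3(BJ)/def2-SVP in the gas phase. The 10.6 kcal/mol of electronic energy to distort partner A, the 5.1 kcal/mol of electronic energy to distort partner B and the electronic interaction energy of -12.5 kcal/mol between them add up to the barrier of 3.2 kcal/mol in electronic energy above the separated molecules at B3LYP-D3(BJ)/def2-SVP in the gas phase. The climb that the forecaster was asked about comes out as a 17.7 kcal/mol barrier at ωB97M-V/def2-TZVP//B3LYP-D3(BJ)/def2-SVP in the gas phase, in free energy (harmonic, 1 M), above the separated molecules; the blind forecast of 23.0 kcal/mol for the barrier in free energy (harmonic, 1 M) above the separated molecules at ωB97M-V/def2-TZVP//B3LYP-D3(BJ)/def2-SVP in the gas phase turned out 5.3 kcal/mol too high.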